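Start with the groups around the reacting atoms in `CS[C:2]([O:7][CH2:8][C:9](c1ncco1)=[CH2:5])=[S:4]`. C2 carries a methylthio group, a double bond to S4 and a single bond to O7. O7 is attached to the methylene carbon C8, and C8 is attached to C9. C9 bears an oxazole ring, joined through the ring carbon that lies between the ring nitrogen and the ring oxygen, and it is double-bonded to C5, a terminal methylene carbon. C8 and C5 each carry two hydrogens. The molecule on the other side is `CS[C:2](=[O:7])[S:4][CH2:5][C:9](c1ncco1)=[CH2:8]`. As drawn, from left to right, this step is a [3,3] rearrangement of an O-allylic thiono compound to the S-allylic thiolo compound, drawn as one step. In this product, S4 bridges C2 and C5, and C2 is a carbonyl carbon with two sulfur atoms on it. The new bond is S4-C5, between the sulfur and the carbon that was the alkene end in the reactant. The bond that is gone is O7-C8, the link between the oxygen and its methylene carbon. C2-O7 rises to a double bond, and S4-C2 drops to a single bond. In the carbon chain, C8-C9 rises to a double bond and C9-C5 drops to a single bond, and C8 becomes the terminal methylene carbon. Reaction energies are differences between the reactant and the product, each at its lowest located minimum; the energies are electronic, in the gas phase; both levels are run on one set of geometries, from B3LYP-D3(BJ)/def2-SVP. From M06-2X/def2-TZVP to ωB97M-V/def2-TZVP this step's reaction energy goes from -15.1 kcal/mol to -16.4 kcal/mol, a shift of -1.3 kcal/mol. Among the 344 steps counted for this class, the median shift is -1.4 kcal/mol and eight of ten fall between -1.8 kcal/mol and -1.1 kcal/mol; among those counted, this step lies inside that span. With a further step of this class in hand, the class's rule gives that step's reaction energy at ωB97M-V/def2-TZVP as the one at M06-2X/def2-TZVP less 1.4 kcal/mol, allowing 0.4 kcal/mol (how far that span reaches from its median); the margin is on the shift between the two levels alone, not on how accurate either level is. For this step the rule yields -15.1 kcal/mol less 1.4 kcal/mol, that is -16.5 kcal/mol, against -16.4 kcal/mol at ωB97M-V/def2-TZVP; the difference, 0.1 kcal/mol, is inside the margin.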